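The bonds to be made and broken stand in the labelled reaction `C[C@@H]1N(C)[C@@H:4]1[C:9]#[N:6]>>C[C@@H]1N(C)[C@@H:4]1[N+:6]#[C-:9]`. The class of this step gathers steps that start from one molecule, drawn from two public data sets and recomputed at one level, in each of which, as here, a carbon-nitrogen bond forms and a carbon-carbon bond breaks. The class takes in which changing bonds share an atom and leaves out all else in a structure; in size the members go up to 10 non-hydrogen atoms. C4-N6 forms and C4-C9 breaks, and both of these bonds end at C4. The reactant is an aziridine, a saturated three-membered ring of two carbon atoms and one nitrogen atom. The ring nitrogen carries a methyl group. One ring carbon carries a second methyl group and a hydrogen atom. The other ring carbon is C4, which carries a hydrogen atom and a cyano group. That cyano group is attached to the ring through its carbon, C9, and C9 is joined to the terminal nitrogen, N6, by a triple bond. The reactant bears no formal charge. Three atoms take part in the two changing bonds: C4, C9 and N6. In the product, C4 bears an isocyano group, attached to the ring through N6. N6 now has two neighbours, C4 and C9, and carries a formal positive charge. C9 is now the terminal atom and carries a formal negative charge. B3LYP-D3(BJ)/def2-SVP, gas phase, for energies, geometries and harmonic frequencies alike; in this class one molecule passes through the saddle point, and both barriers count from the minimum at the reactant end of the path. Zero-point energy is what a molecule's vibrations keep at absolute zero; a barrier takes in its change from starting point to saddle point. A correction of -2.0 kcal/mol leads from this step's barrier of 61.8 kcal/mol in electronic energy to 59.8 kcal/mol with zero-point energy. Counted over 250 of the class's steps, the correction has a median of -2.1 kcal/mol; the middle four fifths reach from -3.1 kcal/mol to -1.7 kcal/mol; the step told here lies inside that range. The rule to carry over: electronic barrier less 2.1 kcal/mol gives the barrier with zero-point energy, within 1.0 kcal/mol for at least four in five counted steps. Tried on this step: 61.8 kcal/mol with 2.1 kcal/mol taken off comes to 59.7 kcal/mol; the calculation gives 59.8 kcal/mol: 0.1 kcal/mol off, inside the margin.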